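A forecaster working blind could see the structures, the bonds that change, the level and the medium; no energy, length or bond order of the calculation was open to it. The starting molecule is `CC[C:8]1=[CH:3][C:9](=O)[C@H:6]1Cl`, and the product is `CC/[C:8]([CH:3]=[C:9]=O)=[CH:6]/Cl`. As drawn, from left to right, this step is an electrocyclic ring opening of a cyclobutenone to a vinylketene. The drawn reactant has a four-membered ring. Its members, in order around the ring, are C8, C3, C9 and C6. C8 carries the ethyl group and is doubly bonded to C3, C9 carries the carbonyl oxygen, and C6 carries the chlorine and a hydrogen. In the drawn product that ring is gone: C9-C6 breaks, C9-C3 rises to a double bond, C8-C6 rises to a double bond and C3-C8 drops to a single bond. C9 ends up as the central carbon of the ketene, with the oxygen on one side and C3 on the other, and the chlorine stays on C6.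

The forecaster pictured C6 twisting as the ring opened. It reasoned that the chlorine on C6 would rotate inward, towards the ketene arm. The forecaster argued that a lone pair of the chlorine could mix with the developing empty orbital on the ketene carbon. It reasoned that this mixing should bring the barrier somewhat below that of the unsubstituted ring. The forecaster expected C9-C6 to be stretched at the transition state and guessed a figure for that length. The forecaster reasoned that the help from the chlorine would act on a partly formed ketene, and that the transition state should therefore stand central, midway between reactant and product.

For the energies that come next, the level is ωB97M-V/def2-TZVP//B3LYP-D3(BJ)/def2-SVP in the gas phase and the energies are given in electronic energy, unless something else is named; a barrier is counted from the reactant at its lowest located minimum. The path runs in one stage, and the saddle point carries a single imaginary frequency of 577i cm-1. The overall balance of the step is a -0.7 kcal/mol reaction energy in electronic energy between the separate, relaxed molecules of the two sides at ωB97M-V/def2-TZVP//B3LYP-D3(BJ)/def2-SVP in the gas phase. Reaching the saddle point demands a 36.2 kcal/mol barrier in electronic energy above the reactant at its lowest located minimum at ωB97M-V/def2-TZVP//B3LYP-D3(BJ)/def2-SVP in the gas phase. The blind forecast of 27.0 kcal/mol for the barrier in electronic energy above the reactant at its lowest located minimum at ωB97M-V/def2-TZVP//B3LYP-D3(BJ)/def2-SVP in the gas phase came out 9.2 kcal/mol too low.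

The ring bond that opens goes from C9-C6 measuring 1.57 Å at the reactant end of the path to C9-C6 measuring 2.16 Å at the transition state. The forecast of 2.12 Å for C9-C6 came out 0.04 Å too short, which counts as a hit.

For the electronic picture, bond orders are Wiberg bond orders in the IAO basis and charges are IAO charges, at B3LYP-D3(BJ)/def2-SVP. The carbonyl carbon has 0.37 e on C9 at the reactant end of the path, then 0.42 e on C9 at the transition state. The chlorine-bearing carbon has -0.15 e on C6 at the reactant end of the path, then -0.26 e on C6 at the transition state.

How far have the bonds come at the saddle point? The breaking bond shows C9-C6 with a bond order of 0.38, and C9-C6 stands at 61% of its change in bond order. The three other bonds show C9-C3 with a bond order of 1.35, C8-C6 with a bond order of 1.31 and C3-C8 with a bond order of 1.38. The blind forecast that the transition state would be central does not hold: the saddle point is late.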